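A: Start with the bonds in `C[C:3]#[N+:9][N-:5][C:2](c1cc(F)cc(F)c1)=[O:1]>>C[c:3]1[n:9][n:5][c:2](-c2cc(F)cc(F)c2)[o:1]1`. C3-O1 forms, and no bond breaks outright. C2-O1 drops to a single bond, N5-C2 gains double-bond character, and C3-N9 is drawn triple on the left and sits in the ring on the right. The step drawn here, read from left to right, is a ring closure of an N-acyl nitrile imine to a 1,3,4-oxadiazole.

B: What sits on the reacting atoms?

A: C3 carries a methyl group, and C2 carries a phenyl ring with two fluorines. N9 bears the formal plus charge and N5 the formal minus. The ring of the product holds five atoms: C3, N9, N5, C2 and O1.

B: How far apart are C3 and O1 at the saddle point, and how far do they still have to travel?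

A: The optimised saddle point shows C3-O1 measuring 2.30 Å at the transition state, and the path ends with C3-O1 measuring 1.36 Å at the product end of the path.

B: How much of the new bond exists at that separation?

A: By bond order is meant the Wiberg bond order in the IAO basis, by charge the IAO charge, at B3LYP-D3(BJ)/def2-SVP. The new link there has a bond order of 0.21 for C3-O1 at the transition state, and C3-O1 has made 16% of its change in bond order.

B: What has become of the bonds around it?

A: The same structure has a bond order of 1.23 for N5-C2, a bond order of 2.27 for C3-N9 and a bond order of 1.59 for C2-O1.

B: Where does that place the saddle point between the two ends, and is anything else met along the way?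

A: The transition state is early, and the path has a single stage.

B: What happens to the charges on the two atoms of the new bond?

A: For the oxygen, the calculation has O1 with a charge of -0.49 e at the reactant end of the path and O1 with a charge of -0.47 e at the transition state. For the carbon, it has C3 with a charge of 0.11 e at the reactant end of the path and C3 with a charge of 0.20 e at the transition state.

B: How high is the climb?

A: What follows is electronic energy at ωB97M-V/def2-TZVP on geometries from B3LYP-D3(BJ)/def2-SVP in the gas phase wherever nothing else is named, with each barrier counted from the minimum at the reactant end of the path. The closure of the ring costs a barrier of 5.2 kcal/mol in electronic energy above the minimum at the reactant end of the path at ωB97M-V/def2-TZVP//B3LYP-D3(BJ)/def2-SVP in the gas phase.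

B: And where does the step end?

A: The step closes with a reaction energy in electronic energy between the minima at the two ends of the path at ωB97M-V/def2-TZVP//B3LYP-D3(BJ)/def2-SVP in the gas phase that comes to -39.1 kcal/mol.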